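Which shape of the six-atom ring, boat or chair, carries `C=C(C)OC/C=C/c1ccoc1` over to `C=C[C@H](CC(C)=O)c1ccoc1` at the lower barrier?

Start with what you can read off the drawing, and use the labelled reactant, `C[C:5](=[CH2:2])[O:6][CH2:4]/[CH:7]=[CH:9]/c1ccoc1`. C5 carries a methyl group, a double bond to the methylene carbon C2, and the oxygen O6. From O6 a single bond runs to the methylene carbon C4, and C4 is joined to C7. C7 is double-bonded to C9, and C9 bears the furan ring. What do you see? A chain of six atoms, C2, C5, O6, C4, C7 and C9, with a double bond at each end of it. Join the two ends and you have a ring.

What has to happen? C2-C9 forms and O6-C4 breaks. C5-O6 rises to a double bond, and so does C4-C7. C2-C5 drops to a single bond, and C7-C9 does the same. Here is the whole change with its labels: `C[C:5](=[CH2:2])[O:6][CH2:4]/[CH:7]=[CH:9]/c1ccoc1>>C[C:5]([CH2:2][C@H:9](c1ccoc1)[CH:7]=[CH2:4])=[O:6]`. In the product, C5 is a ketone carbon, and C7 and C4 make up a vinyl group on C9.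

So where is the fork? The list of bonds gives you none. Both paths make and break exactly these bonds, and both end at the same product. They part by name alone: in each the reacting atoms form a ring of six atoms at the transition state, a boat on one path and a chair on the other.

That leaves two open questions. How far has each bond come at each transition state? And how high is each barrier above the shared reactant?

Take the bonds before the energies, and fix one term as you do: by bond order is meant the Wiberg bond order in the IAO basis, at B3LYP-D3(BJ)/def2-SVP. Where on its path does each saddle point sit? The transition state is central in both paths.

Now the boat. Of the bond that forms and the bond that breaks, which has come further? At the boat transition state, C2-C9 is less advanced than O6-C4.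

Turn to the chair, and put the same question to the same two bonds. At the chair transition state, C2-C9 is less advanced than O6-C4.

On to the energies, which need a convention before anything else: energies are given in electronic energy at ωB97M-V/def2-TZVP//B3LYP-D3(BJ)/def2-SVP in the gas phase, unless something else is named, and a barrier is counted from the reactant at its lowest located minimum. Both paths leave from one reactant and arrive at one product. What does the overall change come to? Here, the reaction energy in electronic energy between the separate, relaxed molecules of the two sides at ωB97M-V/def2-TZVP//B3LYP-D3(BJ)/def2-SVP in the gas phase on the boat path, -16.4 kcal/mol, and that on the chair path, -16.4 kcal/mol, are about the same.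

And the barriers, the question you opened with? From the boat path to the chair path the barrier in electronic energy above the reactant at its lowest located minimum at ωB97M-V/def2-TZVP//B3LYP-D3(BJ)/def2-SVP in the gas phase goes down by 2.7 kcal/mol, from 36.4 kcal/mol to 33.7 kcal/mol. What is the verdict between the two? The chair path is favoured over the boat path, of the paths computed.

What sets the two transition states apart? Begin with the progress of the bonds, where the two paths are about the same in the mean share of their change in bond order that the two forming and breaking bonds have made, the share of its change in bond order that C2-C9 has made and the share of its change in bond order that O6-C4 has made, all at the transition state.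

Now ask how evenly the changing bonds move at each saddle point, the quantity called synchronicity. The calculation answers in one line: the synchronicity at the chair transition state, 0.68, is larger than that at the boat transition state, 0.61.

One last question for you: how far does the gap hang on the method? Put the barriers above beside those from the optimisation of the geometries, where the barrier in electronic energy above the reactant at its lowest located minimum at B3LYP-D3(BJ)/def2-SVP in the gas phase on the chair path, 27.7 kcal/mol, is lower than that on the boat path, 29.5 kcal/mol.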